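`C[B:2](C)[C@H:9]1[CH:7]=[CH:6][CH:3]=[C:4]1c1ccc(F)cc1>>C[B:2](C)[C@@H:7]1[CH:9]=[C:4](c2ccc(F)cc2)[CH:3]=[CH:6]1`

`C[B:2](C)[C@H:9]1[CH:7]=[CH:6][CH:3]=[C:4]1C1CC1>>C[B:2](C)[C@@H:7]1[CH:9]=[C:4](C2CC2)[CH:3]=[CH:6]1`

As drawn, from left to right, either reaction is a [1,5]-sigmatropic shift of a boryl group around a cyclopentadiene ring.

The one change between the two structures is the group on C4: a 4-fluorophenyl group in the 4-fluorophenyl member, a cyclopropyl group in the cyclopropyl member. The 4-fluorophenyl group is a benzene ring with its fluorine para to the point of attachment. The cyclopropyl group is a three-membered carbon ring. Everything else is shared, so one description does for both.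

Each reactant is a five-membered carbon ring with two double bonds and a dimethylboryl group on its one saturated carbon. B2 is the boron. C9 is the saturated ring carbon, carrying B2 and one hydrogen. Going round the ring from C9, the atoms are C7, C6, C3 and C4, and C4 closes back onto C9. The reactant has its double bonds at C7-C6 and C3-C4.

B2-C7 forms and B2-C9 breaks. C9 and C7 are ring neighbours, so the boron ends up on the carbon adjacent to the one it started on. C7-C6 and C3-C4 drop to single bonds; C9-C4 and C6-C3 rise to double bonds.

The varied group stands on C4, next to C9, the atom that loses the boron, and two ring bonds from C7, the atom that takes it up. C4 itself forms no bond to boron and breaks none.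

Each product is an isomer of its reactant: C7 is now the saturated ring carbon, carrying B2 and one hydrogen, and C4 keeps its group as a double-bond carbon.

At 1.0 kcal/mol or less a gap counts as too close to call; a barrier means, for both members, the height above the reactant at its lowest located minimum; the kind of energy and the level stay the same throughout: electronic energy, at B3LYP-D3(BJ)/def2-SVP; both media use one set of geometries, optimised in the gas phase.

In the gas phase the barrier is 4.6 kcal/mol for the 4-fluorophenyl member and 3.6 kcal/mol for the cyclopropyl member; the gap, 1.0 kcal/mol, is too close to call.

The 4-fluorophenyl member comes to a barrier of 4.8 kcal/mol in a conductor-like polarizable continuum model of acetonitrile, the cyclopropyl member to one of 3.7 kcal/mol, a gap of 1.1 kcal/mol with the cyclopropyl member as the lower.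

Between the gas phase and the conductor-like model of acetonitrile the two barriers move by +0.2 kcal/mol (the 4-fluorophenyl member) and +0.1 kcal/mol (the cyclopropyl member); the cyclopropyl member's barrier less the 4-fluorophenyl member's makes a gap of -1.0 kcal/mol before the change and of -1.1 kcal/mol after, a move of 0.1 kcal/mol.

Across 71 counted pairs of 53 reactions in this class, a gap moves by 0.2 kcal/mol in the median where a barrier moves by 0.1 kcal/mol (sizes alone), and by 0.9 kcal/mol or less in eight pairs of ten; the order that is called in the gas phase, in 45 pairs, stands in the conductor-like model of acetonitrile in 30, is turned round in none and is too close to call in 15; the count takes in this pair too.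

Where a further pair of the class comes in, carry the gap over from the gas phase to the conductor-like model of acetonitrile unchanged and allow 0.9 kcal/mol, which covers eight cases of ten; the barriers themselves move no further in this class: 0.1 kcal/mol in the median against 0.2 kcal/mol; the 0.9 kcal/mol comes from the spread of the gaps' moves and says nothing of the error of the continuum model.

This pair's own move of the gap, 0.1 kcal/mol, lies within the 0.9 kcal/mol that covers eight cases of ten; and an order that cannot be called in the gas phase is called in the conductor-like model of acetonitrile: the lower barrier is the cyclopropyl member's.

How often such an estimate holds was counted on some computed cases of the class; for further cases it may hold less often.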